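`c1c(ccc(c1Cl)NC(C[S:6][c:8]1[n:9](-[c:2]2[cH:3]ccc([c:5]2[Cl:4])Cl)[n:7]nn1)=O)S(=O)(N)=O`

Both sides of this step carry the same bonds and the same atoms: a five-membered tetrazole ring sits on a dichlorophenyl ring through N9-C2, and C8 of the tetrazole holds S6, the start of a thioether arm that runs through an acetamide link to a chlorinated benzenesulfonamide ring. Let us put it on the board.

`c1c(ccc(c1Cl)NC(C[S:6][c:8]1[n:9](-[c:2]2[cH:3]ccc([c:5]2[Cl:4])Cl)[n:7]nn1)=O)S(=O)(N)=O`

We mark N9-C2 as the moving part and keep our eyes on the atoms beside it. The origin of both geometries and energies is OrbMol v2 (a neural network potential). We spin the rings about that bond. The motion is a biaryl-type turn through the plane. Next to the axis, C5 bears a chlorine, C3 bears a hydrogen, C8 bears a sulfur substituent and N7 is bare. In the flat form C8 lines up with C3, and N7 with C5. Only this passage was computed, not the one that brings C8 past C5.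

A forecaster saw only the drawing and the motion, and began by weighing the substituted flank of each ring against its lighter flank. The forecaster judged this the easier passage, as it paired large with small, whereas the alternative forced sulfur against chlorine. It still did not look cheap: S6 crowded H3, though the wide exterior angles of the five-membered ring splayed it away, and Cl4, buttressed by the next chlorine, pressed on the lone pair of N7 and added electrostatic repulsion to the steric contact. Some relief was credited to in-plane bending at N9-C2 and to the thioether arm moving aside. Conjugation between these electron-poor rings seemed too weak to reward flattening, so the forecaster placed the start strongly twisted, though short of perpendicular. For the barrier, the forecaster took the usual cost of a singly ortho-substituted pairing and added a further charge for the chlorine against the lone pair.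

Now we turn to the computed path and walk along it with a finger on each ring. We take the geometry first and leave the energy for the end of the board. How far do the rings swing on the way up? At the transition state the twist of one ring against the other comes to 1°; it is about 75° at the start and about 80° at the end. For the twist at the start the guess, 75°, equals what was computed. We check the sense of the passage with the torsion running around the moving bond. At the transition state the torsion angle C8-N9-C2-C5 comes to 179°. These geometries and the energies to come carry a pedigree that we write in the corner of the board. The potential mimics ωB97M-V/def2-TZVPD. Now we look at each flank in turn. What happens on the sulfur side? Where C8 passes C3, S6···H3 closes to 2.26 Å in the transition state. And on the chlorine side? Where N7 passes C5, N7···Cl4 closes to 2.81 Å at the saddle. Does the hinge itself give way? N9-C2 runs from 1.42 Å at the start to 1.43 Å at the saddle point and to 1.42 Å at the end. The angle N9-C2-C3 runs from 119° at the start to 118° at the transition state and to 119° at the end. With the geometry on the board, we write the energy column beside it. Gas-phase electronic energy is meant, measured from the starting minimum, where nothing else is named. Along this path we read a climb of 12.0 kcal/mol in electronic energy to the saddle point, together with a barrier of 12.2 kcal/mol in free energy at 298 K, low modes treated after Grimme. One initial conformer underlies the barrier. We hold the forecast up against the first of those figures. On the barrier in electronic energy the forecaster named 7.5 kcal/mol, which is 4.5 kcal/mol too low. And where does the path come down after the saddle point? The end lies at 0.5 kcal/mol in electronic energy against the start, which counts as level. The free energy of the step at 298 K comes to -0.1 kcal/mol.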